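`COc1ccc([C-:5]([CH:4]=[CH2:1])[N+:3](C)=[CH2:6])cc1>>COc1ccc([C:5]2=[CH:4][CH2:1][CH2:6][N:3]2C)cc1`

`C[N+:3]([C-:5](c1ccccc1F)[CH:4]=[CH2:1])=[CH2:6]>>C[N:3]1[C:5](c2ccccc2F)=[CH:4][CH2:1][CH2:6]1`

Read from left to right, both reactions drawn here are of one class: each is a 1,5-electrocyclisation of a C-vinyl azomethine ylide.

The single change between the two structures is the aryl group on C5: the 4-methoxyphenyl member carries a 4-methoxyphenyl group there, and the 2-fluorophenyl member a 2-fluorophenyl group. Each reactant is an open chain of five heavy atoms, running C6, N3, C5, C4, C1. N3 bears a methyl group and a formal positive charge, and it is doubly bonded to the methylene carbon C6. C5, bonded to N3, bears a formal negative charge and also carries the vinyl group made up of C4 and C1. In both reactions the chain closes between its two ends: C6-C1 forms, and no bond breaks as drawn. N3-C6 drops to a single bond, C4-C1 drops to a single bond, and C5-C4 rises to a double bond. The varied group sits on neither end of the new bond: its carbon C5 is bonded to C4 and N3, and these two are the neighbours of C1 and C6. In the 4-methoxyphenyl member the methoxy group stands on the ring carbon opposite the one bonded to C5; in the 2-fluorophenyl member the fluorine stands on the ring carbon adjacent to it. Each product is a neutral five-membered ring with one nitrogen atom, which keeps its methyl group. The aryl group remains on C5, now a carbon of the ring double bond.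

The two barriers have one kind of zero: the reactant at its lowest located minimum; the geometries come from B3LYP-D3(BJ)/def2-SVP for both levels; two barriers that lie 1.0 kcal/mol or less apart count as too close to call; the barriers are told in electronic energy, in the gas phase.

The barriers at B3LYP-D3(BJ)/def2-SVP are 10.5 kcal/mol for the 4-methoxyphenyl member and 12.0 kcal/mol for the 2-fluorophenyl member; between the two lies a gap of 1.5 kcal/mol, the 4-methoxyphenyl member being the lower.

The 4-methoxyphenyl member's barrier stands at 8.7 kcal/mol and the 2-fluorophenyl member's at 10.6 kcal/mol at ωB97M-V/def2-TZVP; the gap is 1.9 kcal/mol, and the lower barrier is the 4-methoxyphenyl member's.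

Between B3LYP-D3(BJ)/def2-SVP and ωB97M-V/def2-TZVP the two barriers move by -1.8 kcal/mol (the 4-methoxyphenyl member) and -1.4 kcal/mol (the 2-fluorophenyl member): the gap (the 2-fluorophenyl member's barrier less the 4-methoxyphenyl member's) goes from +1.5 kcal/mol to +1.9 kcal/mol and so moves by 0.4 kcal/mol.

Across 123 counted pairs of 79 reactions in this class, the sizes of the moves have these medians: 0.8 kcal/mol for a barrier, 0.3 kcal/mol for a gap; for eight of ten gaps the move is 1.1 kcal/mol or less; among the 61 pairs with a called gap at B3LYP-D3(BJ)/def2-SVP the order is the same at ωB97M-V/def2-TZVP for 50, the other way round for none and too close to call for 11; the count holds this pair too.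

With a further pair of the class in view, the estimate of the gap at ωB97M-V/def2-TZVP is the gap at B3LYP-D3(BJ)/def2-SVP, to within 1.1 kcal/mol in eight cases of ten; the barriers themselves move at least twice as far: 0.8 kcal/mol in the median against 0.3 kcal/mol; how true either level is lies outside these numbers.

For this pair the gap's move is 0.4 kcal/mol: within the 1.1 kcal/mol of eight in ten; the 4-methoxyphenyl member has the lower barrier at B3LYP-D3(BJ)/def2-SVP and at ωB97M-V/def2-TZVP alike: the order holds.

How often such an estimate holds was counted on some computed cases of the class; for further cases it may hold less often.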